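Student: Which bonds have to be made and broken in `C=[C:9](C(C)=[C:6]=[NH:4])[CH2:1][OH:5]>>[O:5]=[CH2:1].C=[C:9]1C(C)=[C:6]1[NH2:4]`, and what does the calculation give for the barrier of this step?

Tutor: The steps classed with this one are steps that start from one molecule, taken from a public data set and computed anew; they share one pattern of bonds with it: a carbon-carbon bond forms, a hydrogen-nitrogen bond forms, a carbon-carbon bond breaks, a hydrogen-oxygen bond breaks, a carbon-oxygen single bond becomes a double bond and a carbon-nitrogen double bond becomes a single bond. For the class it counts which bonds change and which of them share an atom, nothing else in the molecule; no member has more than 10 non-hydrogen atoms.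

C9-C6 and N4-H5 are the two bonds to make; C1-C9 and O5-H5 are the two to break. The reactant is a single open-chain molecule. C9 carries three groups: a terminal methylene joined by a double bond, the C1 methylene, and a carbon bearing a methyl group. That methyl-bearing carbon is doubly bonded to C6, and C6 is doubly bonded to N4, which carries one hydrogen. C1 bears the hydroxyl oxygen O5, and H5 is the hydrogen on O5.

At the saddle point the reacting atoms C1, O5, H5, N4, C6 and C9 form a ring of six atoms. In this one step H5 passes from O5 to N4. C1-C9 breaks, C1-O5 rises to a double bond, and C1 and O5 leave as formaldehyde. N4-C6 drops to a single bond.

The new bond C9-C6 closes a three-membered carbon ring with the methyl-bearing carbon as its third member. On that ring C6 now bears an amino group, N4 with two hydrogens.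

One level throughout, B3LYP-D3(BJ)/def2-SVP, gas phase, geometries and harmonic frequencies included; in this class one molecule passes through the saddle point; each barrier is taken from the minimum at the reactant end of the path. The energy that vibrations keep at absolute zero, the zero-point energy, differs between starting point and saddle point: that difference is added to the electronic barrier. This step has an electronic barrier of 74.5 kcal/mol; with zero-point energy it stands at 70.2 kcal/mol: a correction of -4.3 kcal/mol. The class is counted over 30 steps: their median correction is -3.0 kcal/mol, and four in five of them fall between -4.1 kcal/mol and -2.1 kcal/mol; the step told here lies under that range. For a further step of the class: its electronic barrier less 3.0 kcal/mol, margin 1.1 kcal/mol: enough in at least four of five counted steps. Tried on this step: 74.5 kcal/mol with 3.0 kcal/mol taken off comes to 71.5 kcal/mol; the calculation gives 70.2 kcal/mol: 1.3 kcal/mol off, outside the margin.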